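The problem as set: for the step `N[O:6][C:7](=O)C[C:3](=O)[CH:4]=O>>O=[C:7]1C[C:3]1=O.N[O:6][CH:4]=O`, how high is the barrier, and what is the reaction energy? The answer is wanted in the following convention. The RGD1 data set gives the saddle point and the energies: electronic energies at B3LYP-D3/TZVP in the gas phase, each side as the set optimised it, each molecule on its own. Ours, on the set's geometries, are the bond orders (Wiberg, IAO basis) and the IAO charges, at B3LYP-D3(BJ)/def2-SVP. The set assigned the saddle point to this reaction with a trained classifier, and it reports no path followed from it at a DFT level.

The solution begins with the drawn structures. In the reactant `N[O:6][C:7](=O)C[C:3](=O)[CH:4]=O`, the aminooxy oxygen O6 is bonded to the ester carbon C7, and the ketone carbon C3 carries the formyl carbon C4. In the products `O=[C:7]1C[C:3]1=O` and `N[O:6][CH:4]=O`, the formyl carbon is bonded to O6, and C7 and C3 are neighbours in a three-membered ring. Between the two pictures C3-C4 breaks and C7-O6 breaks, while C7-C3 forms and C4-O6 forms. The four reacting atoms make a ring of four at the transition state.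

What would one expect from the structures alone? The forecaster reasoned that an exchange between sigma bonds in a four-membered array gets help only from the lone pair on O6, so that the barrier should be very high. It thought that the dione product would be costly and that the barrier must lie above that cost. The forecaster argued that the formyl group should migrate readily and that the aminooxy oxygen should leave C7 reasonably well, which should keep the barrier from going higher still. For the geometry the forecaster expected C3-C4 to be substantially stretched. It pictured the formyl carbon engaged with O6, with a contact that should remain longer than a finished ester bond.

For the climb, the data set has a 91.3 kcal/mol barrier above the reactant. The blind forecast of 90.0 kcal/mol for the barrier was 1.3 kcal/mol too low, which counts as a hit. The two sides differ by a reaction energy of 63.8 kcal/mol. The way back has a 27.5 kcal/mol reverse barrier above the separate products.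

The optimised saddle point shows C7-C3 at 1.89 Å and C4-O6 at 1.52 Å and C3-C4 at 2.12 Å and C7-O6 at 2.05 Å at the transition state. On the breaking carbon-carbon bond: the forecast of 2.10 Å for C3-C4 was 0.02 Å too short, which counts as a hit. For the new bond to oxygen, the forecast of 1.75 Å for C4-O6 was 0.23 Å too long. The bond orders say how far the four bonds have changed: the four forming and breaking bonds have made 61% of their change in bond order on average, and the saddle point is late.

Answer: a barrier of 91.3 kcal/mol above the reactant at B3LYP-D3/TZVP; a reaction energy of 63.8 kcal/mol at B3LYP-D3/TZVP.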